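The question is how the step `CC(=O)OCc1cccc(-[c:1]2[n:4][s:9][c:8](=O)[o:5]2)c1>>CC(=O)OCc1cccc([C:1]#[N+:4][S-:9])c1.O=[C:8]=[O:5]` runs along its path and how high its barrier stands.

The reactant holds a five-membered ring of three heteroatoms and two carbons. A benzene ring is bonded to it, and at the meta position of that benzene ring stands a methylene group carrying the acetate ester. C1 bears the benzene ring and is bonded to N4 and O5. N4 is bonded to S9, S9 to C8, and C8 to O5. C8 also bears the exocyclic carbonyl oxygen, with S9 and O5 as its ring neighbours. The ester group and its methylene group stand apart from these atoms and keep all their bonds in the drawing. The bond from C1 to the benzene ring also stays in place on both sides of the arrow.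

Two bonds must break, C1-O5 and S9-C8. O5 and C8 are neighbours in the ring, and C1 and S9 are both neighbours of N4. C8 and O5 leave with the carbonyl oxygen as carbon dioxide, in which C8-O5 rises to a double bond. C1, N4 and S9 remain on the benzene ring as an open chain. In the drawn product, C1 and N4 are joined by a triple bond, N4 carries a formal positive charge and S9 a formal negative charge. On the product side stand two molecules where the reactant side has one.

The step drawn here, read from left to right, is a loss of carbon dioxide from a 1,3,4-oxathiazol-2-one to a nitrile sulfide.

What remains open is how the energy and the two breaking bonds behave along the path. The level is B3LYP-D3(BJ)/def2-SVP in the gas phase and the energies are given in electronic energy, unless something else is named; a barrier is counted from the minimum at the reactant end of the path. The bond orders are of Wiberg's kind, in the IAO basis and the charges are IAO charges. The path runs in one stage.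

C1-O5 and S9-C8 are the bonds to watch on the climb. 27% into the stretch of the path in which the bonds change, the electronic energy at B3LYP-D3(BJ)/def2-SVP in the gas phase stands at 26.6 kcal/mol above the minimum at the reactant end of the path; C1-O5 is 1.79 Å long (bond order 0.61), S9-C8 is 2.02 Å long (0.76).

Where on the path does the transition state lie? The transition state comes at 49% of the stretch of the path in which the bonds change, and judged by how far the bond changes have come, the transition state is late. Its height comes out as a 34.0 kcal/mol barrier in electronic energy above the minimum at the reactant end of the path at B3LYP-D3(BJ)/def2-SVP in the gas phase. Beside this stands a 41.7 kcal/mol barrier in electronic energy above the minimum at the reactant end of the path at ωB97M-V/def2-TZVP//B3LYP-D3(BJ)/def2-SVP in the gas phase.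

Do the two breaking bonds change together or one after the other? Along the path S9-C8 lags behind C1-O5. Taken bond by bond, C1-O5 is half changed at 32% of the stretch of the path in which the bonds change, and S9-C8 is half changed at 48% of that stretch.

Beyond the transition state, C1-O5 and S9-C8 are again the bonds to read. 100% into the stretch of the path in which the bonds change, the electronic energy at B3LYP-D3(BJ)/def2-SVP in the gas phase stands at 19.5 kcal/mol above the minimum at the reactant end of the path; C1-O5 is 2.48 Å long (bond order 0.02), S9-C8 is 2.73 Å long (0.10).

The point at 100% of that stretch is not the path's end: its energy stands 10.8 kcal/mol above the minimum at the product end of the path. The step as a whole carries an 8.7 kcal/mol reaction energy in electronic energy between the minima at the two ends of the path at B3LYP-D3(BJ)/def2-SVP in the gas phase.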